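Starting from `CC/[N:8]=[C:9](\C)[CH-:4][N+:7]#[C:1]C` and ending at `CC[n:8]1[c:1](C)[n:7][cH:4][c:9]1C`, how much of the new C1-N8 bond exists at the saddle point?

As drawn, from left to right, this step is a ring closure of a C-imidoyl nitrile ylide to an imidazole.

Reading the reactant along its chain: C1 carries a methyl group and a triple bond to N7. N7 has the formal plus charge and is joined to C4, which carries one hydrogen and the formal minus charge. C4 is joined to C9, which carries the second methyl group and a double bond to N8. N8 carries the ethyl group.

The one bond that has to form is C1-N8, and it joins the two ends of that chain. The drawing shows no bond breaking. The product as drawn has a five-membered ring. The multiple bonds have to reorganise as well: C1-N7 and C9-N8 give up multiple-bond character, and C4-C9 gains double-bond character.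

That leaves some open questions for me to work through. How close are C1 and N8 at the saddle point? How far have the bonds in the chain moved by then? Does charge pass from N8 to C1 on the way up? How high is the climb, and where does the step end?

Distance comes first. The optimised saddle point has C1-N8 measuring 2.65 Å at the transition state, against C1-N8 measuring 1.38 Å at the product end of the path.

Now the bonding. The charges are IAO charges and the bond orders are of Wiberg's kind, in the IAO basis, at B3LYP-D3(BJ)/def2-SVP. C1-N8 has made 7% of its change in bond order at the transition state, with C1-N8 with a bond order of 0.17. Along the chain, the saddle point has C4-C9 with a bond order of 1.15, C1-N7 with a bond order of 2.08 and C9-N8 with a bond order of 1.71.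

Next, the charges on the two atoms that are joining. The calculation has a charge of 0.03 e on C1 at the reactant end of the path, next to a charge of 0.08 e on C1 at the transition state. For the nitrogen end, the pair is a charge of -0.34 e on N8 at the reactant end of the path and a charge of -0.34 e on N8 at the transition state.

Where between reactant and product does this point lie? The saddle point is early.

On to the energies. The level is ωB97M-V/def2-TZVP//B3LYP-D3(BJ)/def2-SVP in the gas phase and the energies are given in electronic energy, unless something else is named; a barrier is counted from the minimum at the reactant end of the path.

How high is the climb, and how does it vary across methods? On the geometries optimised at B3LYP-D3(BJ)/def2-SVP, the saddle point's and those of the minima on both sides, the barrier in electronic energy above the minimum at the reactant end of the path in the gas phase comes to 1.1 kcal/mol at B3LYP-D3(BJ)/def2-SVP, 2.0 kcal/mol at B3LYP/6-31G(d), 1.4 kcal/mol at PBE0-D3(BJ)/def2-TZVP, 0.9 kcal/mol at ωB97X-D/def2-SVP and 0.8 kcal/mol at ωB97M-V/def2-TZVP.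

What happens with a continuum around the molecule? Going from the gas phase to the SMD (solvation model based on density) continuum model of acetonitrile at B3LYP-D3(BJ)/def2-SVP, in electronic energy, raises the barrier, counted from the reactant at its lowest located minimum, by 1.2 kcal/mol. For the other solvent, going from the gas phase to the SMD (solvation model based on density) continuum model of toluene at B3LYP-D3(BJ)/def2-SVP, in electronic energy, moves the barrier, counted from the reactant at its lowest located minimum, by 0.6 kcal/mol, which counts as about the same.

Where does the step end? The path finishes with a -68.1 kcal/mol reaction energy in electronic energy between the minima at the two ends of the path at ωB97M-V/def2-TZVP//B3LYP-D3(BJ)/def2-SVP in the gas phase.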